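In `Clc1ccc([C:4]#[N+:7][S-:2])cc1.C1CC1[C:9]#[CH:1]>>Clc1ccc(-[c:4]2[n:7][s:2][c:9](C3CC3)[cH:1]2)cc1` the bonds to be made are C4-C1 and S2-C9. As drawn, from left to right, this step is a 1,3-dipolar cycloaddition of a nitrile sulfide to an alkyne. The bonds C4-N7 and C1-C9 remain in place, and each is drawn as a triple bond on the left and as a bond inside a ring on the right. One molecule on the left holds a chain of three atoms, C4, N7 and S2, with a formal positive charge on N7 and a formal negative charge on S2. C4 carries a benzene ring, and that ring bears a chlorine atom para to C4. The other molecule is a terminal alkyne: C1 bears one hydrogen, and C9 bears a cyclopropyl group, a three-membered carbon ring. The two ends of the chain, C4 and S2, are the atoms that take up new partners, while N7 stays between them and gains no new neighbour. The pairing as drawn joins C4 to the terminal carbon C1 and S2 to C9, the alkyne carbon that carries the cyclopropyl group. The chlorine atom, the benzene ring and the three-membered ring stand unchanged on the right. What is new there is a five-membered isothiazole ring made up of C4, N7, S2, C9 and C1: C4 bears the chlorophenyl group, C9 the cyclopropyl group and C1 its hydrogen, and the formal charges on N7 and S2 are gone. Counted from the separated molecules: electronic energies, gas phase, geometries from B3LYP-D3(BJ)/def2-SVP throughout. Between B3LYP-D3(BJ)/def2-SVP and B3LYP-D3(BJ)/def2-TZVP this step's barrier moves by +2.4 kcal/mol: from 7.2 kcal/mol to 9.6 kcal/mol. Among the 298 steps of its class computed alike the median move is +2.4 kcal/mol; between +1.8 kcal/mol and +3.4 kcal/mol lie eight of ten: this step lies inside that span. For a next step of this class computed alike: add the class's median to the barrier at B3LYP-D3(BJ)/def2-SVP and allow for 1.0 kcal/mol: so near the sum came to the barrier at B3LYP-D3(BJ)/def2-TZVP in eight of ten or more of these steps. On this step itself 7.2 kcal/mol with the median added gives 9.6 kcal/mol, 0.0 kcal/mol from the 9.6 kcal/mol at B3LYP-D3(BJ)/def2-TZVP: within that allowance.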